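The forecaster could see the reaction as drawn: `C[O:5][C@@H:1](C)[C@H:4](N)[CH2:9]C>>C[O:5][C@H:4](N)[C@@H:1](C)[CH2:9]C`. It could also see which bonds change, the level and the medium. It could see none of the calculation's numbers.

What do the structures show? In the reactant, C1 carries the methoxy oxygen O5 and a methyl group, and C4 carries the amino group and the ethyl group, attached through C9. In the product, O5 stands on C4 beside the amino group, and C9 stands on C1 beside the methyl group. C1-C9 and C4-O5 form, while C4-C9 and C1-O5 break. The two central carbons stay joined to each other and trade one substituent each.

What did the forecaster make of this? The forecaster pictured a double migration in which both groups would bridge the two carbons at once. The forecaster reasoned that moving a saturated carbon would be costly, since that carbon would have to bond to two centres through one orbital. It thought the oxygen would bridge more readily through its lone pairs. It expected the amino group on C4 to lower the cost somewhat. It concluded that the step would still be costly in an unactivated aliphatic framework.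

The forecaster reasoned that the two migrations would be coupled and that the product would be only modestly stabilised. It concluded that the transition state would be central. It expected C4-C9 to be stretched and C4-O5 to be partly formed at a similar distance.

How high is the climb? What follows is electronic energy at B3LYP-D3(BJ)/def2-SVP in the gas phase wherever nothing else is named, with each barrier counted from the minimum at the reactant end of the path. The calculation gives a reaction energy in electronic energy between the minima at the two ends of the path at B3LYP-D3(BJ)/def2-SVP in the gas phase that comes to -5.4 kcal/mol. The step has to clear a barrier in electronic energy above the minimum at the reactant end of the path at B3LYP-D3(BJ)/def2-SVP in the gas phase that comes to 87.0 kcal/mol. The blind forecast of 62.0 kcal/mol for the barrier in electronic energy above the minimum at the reactant end of the path at B3LYP-D3(BJ)/def2-SVP in the gas phase came out 25.0 kcal/mol too low.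

What do the lengths look like at the saddle point? There the reacting atoms form a ring of four atoms. The breaking bond on C4 has a C4-C9 distance of 1.54 Å at the reactant end of the path and a C4-C9 distance of 2.26 Å at the transition state. The forecast of 2.10 Å for C4-C9 came out 0.16 Å too short.

The forming bond on that carbon comes next, with a C4-O5 distance of 1.43 Å at the product end of the path and a C4-O5 distance of 2.35 Å at the transition state. The forecast of 2.05 Å for C4-O5 came out 0.30 Å too short.

The remaining two bonds belong to C1. The breaking one has a C1-O5 distance of 1.43 Å at the reactant end of the path and a C1-O5 distance of 2.07 Å at the transition state. The forming one has a C1-C9 distance of 1.54 Å at the product end of the path and a C1-C9 distance of 2.12 Å at the transition state.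

By bond order is meant the Wiberg bond order in the IAO basis, by charge the IAO charge. What happens to the charge on the two migrating atoms? The optimised structures have O5 with a charge of -0.40 e at the reactant end of the path and O5 with a charge of -0.66 e at the transition state. The migrating carbon appears as C9 with a charge of -0.23 e at the reactant end of the path and C9 with a charge of -0.32 e at the transition state.

How far has each bond come? The saddle point has a bond order of 0.39 for C1-C9 and a bond order of 0.11 for C4-O5. C1-C9 stands at 39% of its change in bond order, while C4-O5 stands at 9% of its change in bond order. For the breaking pair, the bond order of C4-C9 at the transition state, 0.28, and that of C1-O5, 0.27, are about the same. C4-C9 stands at 73% of its change in bond order at the transition state, and C1-O5 stands at 73% of its change in bond order.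

What does that make of the saddle point as a whole? The path runs in one stage. The four forming and breaking bonds have made 49% of their change in bond order on average at the transition state, with a synchronicity of 0.67 at the transition state. The blind forecast that the transition state would be central holds: the transition state is central.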